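Notes on this double hydrogen transfer, for my later self. The forecaster had the structures, the bonds that change, the level and the medium in front of it, and it had no number from the calculation.

Start with who is who: partner A is `[CH3:4][CH2:1]OC`, which bears C1, H4, C4 and H1, and partner B is `[CH2:5]=[CH2:3]`, which bears C3 and C5. The methoxy group stands on C1, and C4 is the methyl end of the ethyl chain. H1 leaves C1 and goes to C5, while H4 leaves C4 and goes to C3. C1-H1 and C4-H4 break, H1-C5 and C3-H4 form, C1-C4 rises to a double bond and C3-C5 drops to a single bond. The products are `[CH2:4]=[CH:1]OC` and `[CH3:3][CH3:5]`. At the transition state the reacting atoms form a ring of six atoms: C1, H1, C5, C3, H4 and C4.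

The forecaster reasoned that two strong carbon-hydrogen bonds had to weaken at once while the new bonds were still only partly formed. It thought the methoxy group would help at C1. It judged that an unactivated acceptor like partner B would limit that help. The forecaster guessed a figure for the barrier above the separated molecules. The forecaster reasoned that the hydrogenation of partner B would roughly pay for the dehydrogenation of partner A. It inferred a central transition state from that balance. The forecaster expected the methoxy group to assist C1-H1, which would stretch that bond beyond C4-H4. It expected C3-H4 to stay longer and less developed than H1-C5. The forecaster guessed a length for C1-H1 and one for C3-H4.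

Now to the calculation. What follows is electronic energy at M06-2X/def2-TZVP on geometries from B3LYP-D3(BJ)/def2-SVP in the gas phase wherever nothing else is named, with each barrier counted from the separated molecules. The path runs in one stage, through a saddle point with a single imaginary frequency of 1719i cm-1. How high is that saddle point? Keeping the structures of the saddle point and of the minima on both sides as B3LYP-D3(BJ)/def2-SVP gave them, the barrier in electronic energy above the separated molecules in the gas phase is 43.2 kcal/mol at B3LYP-D3(BJ)/def2-SVP, 51.8 kcal/mol at ωB97M-V/def2-TZVP and 50.7 kcal/mol at M06-2X/def2-TZVP. The blind forecast of 52.0 kcal/mol for the barrier in electronic energy above the separated molecules at M06-2X/def2-TZVP//B3LYP-D3(BJ)/def2-SVP in the gas phase came out 1.3 kcal/mol too high, which counts as a hit.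

Next, the balance between the two sides: the step carries a reaction energy of -7.3 kcal/mol in electronic energy between the separate, relaxed molecules of the two sides at M06-2X/def2-TZVP//B3LYP-D3(BJ)/def2-SVP in the gas phase. At this level the step is more downhill than the rough balance that the forecaster expected. What does the climb cost each partner? The electronic distortion energy of partner B at B3LYP-D3(BJ)/def2-SVP in the gas phase, 15.2 kcal/mol, is smaller than that of partner A, 53.8 kcal/mol. Against that stands an electronic interaction energy of -25.8 kcal/mol between the two distorted partners at the transition state at B3LYP-D3(BJ)/def2-SVP in the gas phase. On the frontier orbitals, the gap from the HOMO of partner A to the LUMO of partner B at B3LYP-D3(BJ)/def2-SVP, 7.1 eV, is smaller than the gap from the HOMO of partner B to the LUMO of partner A at B3LYP-D3(BJ)/def2-SVP, 9.0 eV.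

Now the four bonds to hydrogen in the ring. The optimised saddle point has C1-H1 at 1.38 Å at the transition state. The forecast of 1.42 Å for C1-H1 came out 0.04 Å too long, which counts as a hit. For the new bond at C3, the computed structure has C3-H4 at 1.40 Å. The forecast of 1.48 Å for C3-H4 came out 0.08 Å too long, which counts as a hit. The other two are H1-C5 at 1.34 Å and C4-H4 at 1.36 Å.

Then the question of how far the bonds have come. For that, charges are IAO charges and bond orders are Wiberg bond orders in the IAO basis, at B3LYP-D3(BJ)/def2-SVP. The two carbon pairs show C1-C4 with a bond order of 1.32 at the transition state and C3-C5 with a bond order of 1.35. Along the path C1-H1 and C4-H4 change together, and along the path H1-C5 and C3-H4 change together. C1-H1 has made 53% of its change in bond order at the transition state, and C4-H4 has made 48% of its change in bond order. On the forming side, H1-C5 has made 52% of its change in bond order, and C3-H4 has made 47% of its change in bond order. On average the four forming and breaking bonds stand at 50% of their change in bond order. The blind forecast that the transition state would be central holds: this is a central transition state.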